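The diene `Br/[CH:4]=[CH:1]/[CH:5]=[CH2:7]` carries bromine on C4 and ends in a methylene group at C7. Its partner is an aldehyde: the difluoromethyl compound `FC(F)[CH:3]=[O:2]` in one member, the 2-chlorophenyl compound `Clc1ccccc1[CH:3]=[O:2]` in the other. The group that varies stands on the carbonyl carbon C3, itself a reacting atom. The reaction of the difluoromethyl member is drawn as `Br/[CH:4]=[CH:1]/[CH:5]=[CH2:7].FC(F)[CH:3]=[O:2]>>FC(F)[C@@H:3]1[CH2:7][CH:5]=[CH:1][C@H:4](Br)[O:2]1`, and the 2-chlorophenyl member is drawn with the same bonds changing. C7-C3 and C4-O2 form, and a ring closes. In the drawing, C5-C1 rises to a double bond, while C7-C5, C1-C4 and C3-O2 each drop to a single bond.

The forecaster reasoned that an aldehyde carbonyl would be a poor partner unless made electron-deficient. It reasoned that the difluoromethyl group beside the carbonyl would pull strongly on it and lower its empty orbital. The forecaster thought that the ring of the 2-chlorophenyl group would give electron density back by conjugation and partly offset the pull of the chlorine. It expected the difluoromethyl member to have the lower barrier, and it guessed a definite size for the gap.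

Unless the sentence names something else, read every energy as electronic energy at ωB97M-V/def2-TZVP on geometries from B3LYP-D3(BJ)/def2-SVP in the gas phase and every barrier as measured from the separated molecules. The blind forecast that the difluoromethyl member would have the lower barrier holds: the barrier in electronic energy above the separated molecules at ωB97M-V/def2-TZVP//B3LYP-D3(BJ)/def2-SVP in the gas phase for the difluoromethyl member, 18.4 kcal/mol, is lower than that for the 2-chlorophenyl member, 22.2 kcal/mol. On the size of the gap, the blind forecast of 3.5 kcal/mol for the gap by which the difluoromethyl member would lie below the other, both barriers taken in electronic energy above the separated molecules at ωB97M-V/def2-TZVP//B3LYP-D3(BJ)/def2-SVP in the gas phase, came out 0.3 kcal/mol too small, which counts as a hit. Set member against member, the barrier in electronic energy above the separated molecules at ωB97M-V/def2-TZVP//B3LYP-D3(BJ)/def2-SVP in the gas phase of the difluoromethyl member lies 3.8 kcal/mol below that of the 2-chlorophenyl member.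

The transition states come next, and charges are IAO charges and bond orders are Wiberg bond orders in the IAO basis, at B3LYP-D3(BJ)/def2-SVP. The varied group stands on C3. The bond to ask about now is C7-C3. C7-C3 at the transition state of the difluoromethyl member, 1.94 Å, is shorter than that bond at the transition state of the 2-chlorophenyl member, 2.02 Å. The other forming bond is C4-O2, at the bromine-bearing end of the diene. C4-O2 at the transition state of the 2-chlorophenyl member, 1.99 Å, is shorter than that bond at the transition state of the difluoromethyl member, 2.20 Å. Within the difluoromethyl member, at the transition state of the difluoromethyl member, C7-C3 is further along than C4-O2, and the transition state of the difluoromethyl member is early. For the other member, the transition state of the 2-chlorophenyl member is central.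

Charges on the reacting atoms are the next thing to look at. The two members are about the same in the charge on C7 and the charge on C3, all at the transition state. At the bromine-bearing carbon, the charge on C4 at the transition state of the difluoromethyl member, -0.09 e, is more negative than that at the transition state of the 2-chlorophenyl member, -0.06 e. The carbonyl oxygen carries -0.47 e on O2 at the transition state of the difluoromethyl member, beside -0.45 e on O2 at the transition state of the 2-chlorophenyl member.

As for where the step ends, the reaction energy in electronic energy between the separate, relaxed molecules of the two sides at ωB97M-V/def2-TZVP//B3LYP-D3(BJ)/def2-SVP in the gas phase for the 2-chlorophenyl member, -27.5 kcal/mol, is higher than that for the difluoromethyl member, -35.5 kcal/mol. A second pair of barriers can stand beside the first: the barrier in electronic energy above the separated molecules at B3LYP-D3(BJ)/def2-SVP in the gas phase for the difluoromethyl member, 12.4 kcal/mol, is lower than that for the 2-chlorophenyl member, 17.8 kcal/mol.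

Does the C4-O2 distance at the transition state go along with the barrier here?

In this pair the lower barrier in electronic energy above the separated molecules at ωB97M-V/def2-TZVP//B3LYP-D3(BJ)/def2-SVP in the gas phase goes with the longer C4-O2 distance at the transition state.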